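`CC(C)C(=O)[NH:4][c:3]1n2ncnc2n[c:7](Cl)[c:2]1-[c:6]1[c:5](F)cc(F)c[c:8]1[F:1]`
`Nc1cc(S(=O)(=O)O)cc2c1C(=O)/C(=N\Nc1c(F)[c:14]([F:13])[c:9](-[c:17]3[c:11]([F:10])c(F)c(N)c(F)[c:15]3[F:12])[c:16]([F:18])c1F)C(S(=O)(=O)O)=C2`

The moving part is a bond joining aromatic rings, C2-C6 in the first drawing and C9-C17 in the second. The step, each time, is the passage of two linked aromatic rings through a common plane. The first molecule is `CC(C)C(=O)[NH:4][c:3]1n2ncnc2n[c:7](Cl)[c:2]1-[c:6]1[c:5](F)cc(F)c[c:8]1[F:1]`, case A, where a fused heterocycle full of ring nitrogens meets a fluorinated benzene ring. The second is `Nc1cc(S(=O)(=O)O)cc2c1C(=O)/C(=N\Nc1c(F)[c:14]([F:13])[c:9](-[c:17]3[c:11]([F:10])c(F)c(N)c(F)[c:15]3[F:12])[c:16]([F:18])c1F)C(S(=O)(=O)O)=C2`, case B, where a pair of fully substituted fluorinated benzene rings meet. The coordinates and energies rest on OrbMol v2 (a neural network potential). To read the drawings, start with the atoms flanking each axis. Next to the axis of case A, C3 bears a nitrogen substituent, C7 bears a chlorine, C5 bears a fluorine and C8 bears a fluorine. Around C9-C17 of case B, C16 bears a fluorine, C14 bears a fluorine, C15 bears a fluorine and C11 bears a fluorine. What is alike: every flanking carbon in both molecules carries a substituent. What differs: case B presents fluorine on every flanking carbon, while case A sets an amide nitrogen and a chlorine on the heterocycle against fluorines on the benzene ring. These molecules differ in more than the groups next to the axis. Case A ends in an isobutyramide group on that nitrogen and has a further fluorine opposite C6. Case B has an amino group at the far end of one ring, and a hydrazone link from the other ring to a fused ketone unit with sulfonic acid groups and its own amino group.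

Take case A first. Going through the plane brings C3 of case A past C8 and C7 past C5. The twist about C2-C6 of case A is about 65° at the outset, 8° at the top and about 70° at the finish. On the edge where C3 of case A faces C8, the closest contact at the top is N4···F1 at 2.48 Å. Numbers mean gas-phase electronic energy, measured from the starting form. This step carries a 36.3 kcal/mol barrier for case A. One starting conformer of each molecule was followed. The end of case A lies at 0.3 kcal/mol against the start, which counts as level. The potential imitates ωB97M-V/def2-TZVPD.

Now case B. Going through the plane brings C16 of case B past C11 and C14 past C15. The twist of one ring against the other of case B goes from about 60° at the outset to 1° at the top and to about 60° at the finish. At the top the torsion angle C16-C9-C17-C15 of case B comes to 180°. On the edge where C16 of case B faces C11, the closest contact at the top is F18···F10 at 2.26 Å. On the edge where C14 of case B faces C15, the closest contact at the top is F13···F12 at 2.26 Å. The angle C9-C17-C15 of case B goes from 122° at the outset to 125° at the top and to 122° at the finish. C9-C17 of case B reads 1.51 Å at the top, against 1.48 Å at the outset and 1.48 Å at the finish. The calculation here gives a climb of 25.5 kcal/mol to the saddle point for case B. The end of case B lies at 0.0 kcal/mol against the start, which counts as level. A single way over the top was found per molecule, and more may exist. Putting the barriers side by side gives the last line of these notes. From case B to case A the barrier goes up by 10.8 kcal/mol.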